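The bonds to sort out in `CCO[C:4]1=[CH:5][C:1](=O)[C@@H:6]1F>>CCO/[C:4]([CH:5]=[C:1]=O)=[CH:6]/F` are C1-C6, C1-C5, C4-C6 and C5-C4. C1-C6 breaks, and that is the one bond lost outright. No bond forms between atoms that were apart. C1-C5 rises to a double bond, C4-C6 rises to a double bond, and C5-C4 drops to a single bond.

Now the starting material, as I sketch it on a notepad. It is a four-membered ring of carbons running C1, C5, C4, C6 and back to C1. C1 is the ketone carbon and holds its oxygen through the whole step. C4 carries the ethoxy group and shares the ring double bond with C5, which carries one hydrogen. C6 carries the fluorine and one hydrogen, and it is the one stereocentre in the molecule. So the bond that breaks joins the ketone carbon to the fluorine-bearing carbon.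

Cut C1-C6 and the ring is gone: what is left is an open chain of the same four carbons, in the order C1, C5, C4, C6. C1 ends with two double bonds, one to its oxygen and one to C5, so the product is a ketene. C4 still carries the ethoxy group, now with a single bond to C5 and a double bond to C6. C6 ends as an alkene carbon with its fluorine and its hydrogen, and the stereocentre is gone. Reactant and product have the same atoms, so this is an isomerisation of one molecule with no partner to wait for. All the change falls on those four carbons; the ethyl part of the ethoxy group takes no part in the list of bonds.

How high is the barrier to opening this ring?

Energies are electronic, at B3LYP-D3(BJ)/def2-SVP; the barrier is counted from the minimum at the reactant end of the path; each number in a solvent rests on single points at the gas-phase geometries and is set against the gas phase; 0.5 kcal/mol or less counts as about the same. The calculation finds a barrier of 31.4 kcal/mol in the gas phase for this ring opening. The conductor-like model raises the barrier by 2.3 kcal/mol in acetonitrile and raises it by 1.3 kcal/mol in toluene. SMD raises the barrier by 2.9 kcal/mol in acetonitrile and raises it by 2.0 kcal/mol in toluene. The two continuum models part most for toluene: SMD gives a barrier 0.7 kcal/mol higher than the conductor-like model. The charges are IAO charges. The labelled atoms are the four ring carbons of the drawn reactant, C1, C4, C5 and C6, and at them C1-C6 breaks, C1-C5 rises to a double bond, C4-C6 rises to a double bond, and C5-C4 drops to a single bond. At the transition state the labelled atoms bear about as much charge, signs aside, as at the reactant end of the path. In every 100 steps computed alike whose labelled atoms bear about as much charge, signs aside, at the transition state, acetonitrile in the conductor-like model lowers the barrier in 51, raises it in 16 and leaves it about the same in 33: this step belongs to the 16 with the higher barrier; in SMD acetonitrile raises this step's barrier.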